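The reaction as drawn, `C/[N:9]=[NH+:4]\[CH-:6]N.O[CH3:7]>>C[NH:9][NH:4][CH:6](N)[CH2:7]O`, puts a methyl group on N9, a hydrogen on N4, a hydrogen and an amino group on C6, and a hydroxyl group on C7. This step is classed by the bonds that change in it: a carbon-carbon bond forms, a hydrogen-nitrogen bond forms, a carbon-hydrogen bond breaks and a nitrogen-nitrogen double bond becomes a single bond; the other members are steps that start from two molecules, taken from a public data set and computed anew, that share this pattern. For the class it counts which bonds change and which of them share an atom, nothing else in the molecules; no member has more than 9 non-hydrogen atoms.

The reactant `C/[N:9]=[NH+:4]\[CH-:6]N` is an open chain of five heavy atoms: the methyl carbon, N9, N4, C6 and the amino nitrogen. N9 and N4 are joined by a double bond. N4 is drawn with a positive formal charge and its neighbour C6 with a negative one, which leaves the molecule neutral overall. The other reactant, `[CH3:7]O`, is methanol, and C7 bears three hydrogens, of which H7 is the one that changes partner. The new bond C6-C7 forms at the carbon with the negative formal charge. C7-H7 breaks at the carbon that supplies the new partner for C6. N9-H7 forms at the other end of the nitrogen pair, two bonds away from C6. In the product, `C[NH:9][NH:4][CH:6](N)[CH2:7]O`, C6 now bears a hydroxymethyl group built on C7, N9 bears the former H7, and neither nitrogen carries a formal charge.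

Both barriers are electronic energies in the gas phase, counted from the separated molecules, on geometries from B3LYP-D3(BJ)/def2-SVP. This step's barrier is 29.8 kcal/mol at B3LYP-D3(BJ)/def2-SVP and 34.3 kcal/mol at ωB97M-V/def2-TZVP: it moves by +4.5 kcal/mol. Of its class 44 steps are computed alike: for them that move has a median of +2.3 kcal/mol, and eight of ten lie between +0.8 kcal/mol and +4.4 kcal/mol: this step lies over the upper end of that span. Take the barrier at B3LYP-D3(BJ)/def2-SVP of a next step computed alike and add the median of its class; the barrier at ωB97M-V/def2-TZVP should lie within 2.1 kcal/mol of that: it held in eight of ten or more of these steps. This step's own two misses: 4.5 kcal/mol with nothing added, 2.2 kcal/mol with the median added (32.1 kcal/mol against 34.3 kcal/mol); the second is outside the allowance. The 44 steps counted include this step.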